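The 2-methoxyphenyl member: `COc1ccccc1C[S@@H+:9][SiH2-:7]>>COc1ccccc1C[S:9][SiH3:7]`

The cyclopentyl member: `C1CCC(C[S@@H+:9][SiH2-:7])C1>>C1CCC(C[S:9][SiH3:7])C1`

Each of the two reactions drawn here, read from left to right, is a shift of a hydrogen from sulfur to silicon in the Lewis adduct of a silylene with a single thiol molecule, the second half of the insertion into the S-H bond, computed in the gas phase.

Same in both: a methylene carbon bonded to sulfur S9, and S9 carrying H9 and the silicon Si7. In the adduct as drawn, S9 has a formal plus charge and Si7 a formal minus charge, and Si7 also holds two hydrogens of its own. The change at the reacting atoms is identical for both members: the Si7-H9 bond forms and the S9-H9 bond breaks, so H9 ends up on silicon. S9 and Si7 are bonded on both sides of the arrow.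

What differs is the group on the methylene carbon. In the 2-methoxyphenyl member it is a benzene ring, attached through one ring carbon, with a methoxy group on the neighbouring ring carbon. In the cyclopentyl member it is a saturated ring of five carbons, also attached through one ring carbon. The changed group stands on no reacting atom but on a neighbour of one: the methylene carbon lies between it and S9, and that carbon keeps the same bonds throughout. Both products are neutral silyl sulfides: S9 is bonded to the methylene carbon and to Si7, and Si7 now carries three hydrogens.

One set of geometries, from B3LYP-D3(BJ)/def2-SVP, serves both levels; either member's barrier starts from the reactant at its lowest located minimum; which barrier is the lower is said only for gaps over 1.0 kcal/mol; the barriers are given in electronic energy, in the gas phase.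

At B3LYP-D3(BJ)/def2-SVP one finds a barrier of 17.0 kcal/mol for the 2-methoxyphenyl member and of 16.4 kcal/mol for the cyclopentyl member: the two lie 0.6 kcal/mol apart, too close to call.

At ωB97M-V/def2-TZVP, the 2-methoxyphenyl member has a barrier of 21.3 kcal/mol and the cyclopentyl member one of 19.8 kcal/mol; the gap is 1.5 kcal/mol, and the lower barrier is the cyclopentyl member's.

The 2-methoxyphenyl member's barrier moves by +4.3 kcal/mol from B3LYP-D3(BJ)/def2-SVP to ωB97M-V/def2-TZVP, the cyclopentyl member's by +3.4 kcal/mol; the gap between the two, counted as the cyclopentyl member's barrier less the 2-methoxyphenyl member's, changes from -0.6 kcal/mol to -1.5 kcal/mol, by 0.9 kcal/mol.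

With 123 pairs of 117 reactions of this class counted, barriers move by 3.8 kcal/mol in the median, gaps by 0.5 kcal/mol, each taken without its sign; in eight of ten pairs the gap moves by 0.9 kcal/mol at most; of the 50 pairs with a called gap at B3LYP-D3(BJ)/def2-SVP the order is the same at ωB97M-V/def2-TZVP for 42, the other way round for none and too close to call for 8; this pair is one of those counted.

As for a further pair of this class, take the gap at B3LYP-D3(BJ)/def2-SVP as the estimate of the gap at ωB97M-V/def2-TZVP, usually to within 0.9 kcal/mol; a single barrier is another matter: its median move, 3.8 kcal/mol, is at least twice the gap's, 0.5 kcal/mol; what is counted is what the change of level does to a pair's gap, not the error of either level.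

This pair's own move of the gap, 0.9 kcal/mol, lies within the 0.9 kcal/mol that covers eight cases of ten; and an order that cannot be called at B3LYP-D3(BJ)/def2-SVP is called at ωB97M-V/def2-TZVP: the lower barrier is the cyclopentyl member's.

How often such an estimate holds was counted on some computed cases of the class; for further cases it may hold less often.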